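Begin with the ring in which the bonds change: at the saddle point the reacting atoms form a ring of five atoms, and you can find all five in the reaction as drawn, `C[C:4](C#N)=[N+:9]=[N-:2].N#C[C:3]#[CH:7]>>C[C@@:4]1(C#N)[N:9]=[N:2][C:3](C#N)=[CH:7]1`. Which atoms are they? The diazo compound supplies the chain C4, N9, N2, and the alkyne supplies C3 and C7. Walk round the ring with me: C4 to N9, N9 to N2, N2 to C3, C3 to C7, and C7 back to C4.

What does each atom carry at the start? C4 bears a methyl group and a cyano group, and it is double-bonded to N9. N9 has the formal positive charge, and N2, at the end of the chain, has the formal negative charge. C3 bears the other cyano group, and C7 is the terminal carbon with its hydrogen, triply bonded to C3.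

How do the two molecules join? Read it off the product. C4 is bonded to C7 there, so C4-C7 forms. N2 is bonded to C3 there, so N2-C3 forms. The diazo carbon has gone to the alkyne carbon with the hydrogen, and the terminal nitrogen has gone to the alkyne carbon with the cyano group.

And the bonds already present? C4-N9 drops to a single bond, and C7-C3 drops to a double bond. N9-N2 is drawn as a double bond on both sides of the arrow, and the formal charges on N9 and N2 are gone in the product. C4 ends up with four different groups: methyl, cyano, N9 and C7. It is the one saturated carbon of the product ring. Both cyano groups stay on their carbons, the methyl group stays on C4, and no hydrogen moves.

So what does it cost to reach that ring of five atoms?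

Energies are electronic, at B3LYP-D3(BJ)/def2-SVP; the barrier is counted from the complex of the two partners; each number in a solvent rests on single points at the gas-phase geometries and is set against the gas phase; 0.5 kcal/mol or less counts as about the same. The calculation gives this step a barrier of 16.6 kcal/mol in the gas phase. The conductor-like model lowers the barrier by 2.7 kcal/mol in acetonitrile and lowers it by 1.3 kcal/mol in toluene. SMD lowers the barrier by 3.0 kcal/mol in acetonitrile and lowers it by 1.0 kcal/mol in toluene. The conductor-like model and SMD lie within 0.5 kcal/mol of each other in the barrier, for each solvent. The charges are IAO charges. The labelled atoms are C4, N9 and N2 of the diazo unit and C3 and C7 of the alkyne unit, and at them C4-C7 and N2-C3 form, C4-N9 drops to a single bond and C7-C3 drops to a double bond. At the transition state the labelled atoms bear 0.14 e less charge, signs aside, than at the reactant end of the path. Of every 100 steps computed alike whose labelled atoms bear over 0.10 e less charge, signs aside, at the transition state, acetonitrile in the conductor-like model lowers the barrier in 31, leaves it about the same in 36 and raises it in 33: this step is one of the 31 with the lower barrier; in SMD acetonitrile lowers this step's barrier.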